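`CCNC[C:5]1(O)[O:8][NH:9]1`

One bond has to break here: C5-O8, the carbon-oxygen bond of the small ring. No new bond has to form. The starting material `CCNC[C:5]1(O)[O:8][NH:9]1` carries a three-membered ring made of C5, O8 and N9, and C5 also holds a hydroxyl group and the methylene arm that leads to the ethylamino group. When C5-O8 breaks, the ring is open. In the product `[H]/[O+]=[C:5](\CNCC)[NH:9][O-:8]` the oxygen O8 stays attached to N9 alone and is drawn with a negative charge, while the hydroxyl oxygen on C5 is drawn with a positive charge and a double bond to C5. The whole change is `CCNC[C:5]1(O)[O:8][NH:9]1>>[H]/[O+]=[C:5](\CNCC)[NH:9][O-:8]`.

The saddle point and the minima on both sides of it were optimised at B3LYP-D3(BJ)/def2-SVP, and every other level is a single point on those structures. What does it cost to open this ring? How much does the reply depend on the level that is asked? What do the two ends of the path look like in energy at each level?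

A word on conventions comes before any energy: the level is B3LYP-D3(BJ)/def2-SVP in the gas phase and the energies are given in electronic energy, unless something else is named; a barrier is counted from the minimum at the reactant end of the path.

For the ring opening, with the saddle point and the minima on both sides kept as optimised at B3LYP-D3(BJ)/def2-SVP, the barrier in electronic energy above the minimum at the reactant end of the path in the gas phase comes to 31.9 kcal/mol at B3LYP-D3(BJ)/def2-SVP, 35.9 kcal/mol at M06-2X/def2-TZVP and 33.2 kcal/mol at ωB97M-V/def2-TZVP.

Now the two ends of the path. At the geometry's own level the calculation finds a -5.2 kcal/mol reaction energy in electronic energy between the minima at the two ends of the path at B3LYP-D3(BJ)/def2-SVP in the gas phase. The next level in the series returns a 0.7 kcal/mol reaction energy in electronic energy between the minima at the two ends of the path at M06-2X/def2-TZVP//B3LYP-D3(BJ)/def2-SVP in the gas phase. The third one has a 0.6 kcal/mol reaction energy in electronic energy between the minima at the two ends of the path at ωB97M-V/def2-TZVP//B3LYP-D3(BJ)/def2-SVP in the gas phase.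

What remains is the distance of each single-point barrier from that of the geometry's own level, in the same order. Set against B3LYP-D3(BJ)/def2-SVP, M06-2X/def2-TZVP//B3LYP-D3(BJ)/def2-SVP raises the barrier, counted from the minimum at the reactant end of the path, by 4.0 kcal/mol, both in electronic energy in the gas phase. Set against B3LYP-D3(BJ)/def2-SVP, ωB97M-V/def2-TZVP//B3LYP-D3(BJ)/def2-SVP raises the barrier, counted from the minimum at the reactant end of the path, by 1.2 kcal/mol, both in electronic energy in the gas phase.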